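Which bonds have to be made and broken in `C[C:9]#[N+:6][C-:7](C1CCC1)[C:1](C)=[O:5]>>C[c:9]1[n:6][c:7](C2CCC2)[c:1](C)[o:5]1`? One bond forms, C9-O5, and none breaks as drawn. The step drawn here, read from left to right, is a ring closure of a C-acyl nitrile ylide to an oxazole.

What does the reactant look like? It has an open chain of five atoms, with C9 at one end and O5 at the other. C9 bears a methyl group and is triply bonded to N6, which carries a formal positive charge. C7, joined to N6, carries a formal negative charge and bears a cyclobutyl ring. C1, joined to C7, bears a methyl group and is doubly bonded to O5, making an acetyl group.

Which other bonds change in the drawing? C1-O5 drops to a single bond. C7-C1 rises to a double bond. C9-N6, a triple bond in the reactant, is a double bond in the product.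

What is new in the product? The C9-O5 bond closes a five-membered ring, and the formal charges are gone. O5 now stands between two carbons, C9 and C1, while C9 bears O5, N6 and its methyl group.

Gas phase, electronic energies, barriers from the reactant at its lowest located minimum; the geometries come from B3LYP-D3(BJ)/def2-SVP. -0.1 kcal/mol: by so much this step's barrier moves from B3LYP/def2-SVP, 4.2 kcal/mol, to B3LYP-D3(BJ)/def2-SVP, 4.1 kcal/mol. Of its class 53 steps are computed alike: for them that move has a median of -0.8 kcal/mol, and eight of ten lie between -1.3 kcal/mol and -0.2 kcal/mol: this step lies over the upper end of that span. The barrier at B3LYP-D3(BJ)/def2-SVP of a next step computed alike is estimated by its barrier at B3LYP/def2-SVP with the class's median added, give or take 0.6 kcal/mol: among the steps counted the allowance covered eight of ten or more. If nothing is added, this step's barrier at B3LYP/def2-SVP is 0.1 kcal/mol off the one at B3LYP-D3(BJ)/def2-SVP; with the median added the sum reads 3.4 kcal/mol and misses by 0.7 kcal/mol: outside the allowance; on this step the median added makes the miss larger, not smaller. This step belongs to the 53 steps counted.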